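In `Fc1cc(F)cc(/[CH:6]=[CH:9]/[CH2:3][O:7][C:4](C(F)(F)F)=[NH:2])c1>>Fc1cc(F)cc([C@H:6]([NH:2][C:4](C(F)(F)F)=[O:7])[CH:9]=[CH2:3])c1`, N2-C6 has to be made and O7-C3 has to be broken. As drawn, from left to right, this step is a [3,3]-sigmatropic rearrangement of an allylic imidate to an amide (the Overman type). In the reactant, N2 is doubly bonded to C4, the carbon that also bears the trifluoromethyl group. O7 joins C4 to the methylene carbon C3, and C3 is bonded to C9, which is doubly bonded to C6, the carbon that holds the ring with two fluorine atoms. Along the path C4-O7 rises to a double bond, N2-C4 drops to a single bond, C3-C9 rises to a double bond and C9-C6 drops to a single bond. At the saddle point the reacting atoms form a ring of six atoms, and its shape is a chair. The saddle point and the minima on both sides were optimised at B3LYP-D3(BJ)/def2-SVP, and each other level is a single point on those geometries. How high is the barrier, and how far does the number differ from one level to the next?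

For the energies that come now, here the level is B3LYP-D3(BJ)/def2-SVP in the gas phase, energies are told in electronic energy and a barrier is measured from the reactant at its lowest located minimum, save where something else is named. The shifts come first, one level after another. Staying with the family of the geometry's own level, set against B3LYP-D3(BJ)/def2-SVP, B3LYP/6-31G(d)//B3LYP-D3(BJ)/def2-SVP raises the barrier, counted from the reactant at its lowest located minimum, by 2.5 kcal/mol; both barriers are in electronic energy in the gas phase. With the basis set as the one change of level, set against B3LYP-D3(BJ)/def2-SVP, B3LYP-D3(BJ)/def2-TZVP//B3LYP-D3(BJ)/def2-SVP lowers the barrier, counted from the reactant at its lowest located minimum, by 1.8 kcal/mol; both barriers are in electronic energy in the gas phase. The remaining two levels carry other functionals. For the first of them, set against B3LYP-D3(BJ)/def2-SVP, M06-2X/def2-TZVP//B3LYP-D3(BJ)/def2-SVP raises the barrier, counted from the reactant at its lowest located minimum, by 8.0 kcal/mol; both barriers are in electronic energy in the gas phase. For the second, set against B3LYP-D3(BJ)/def2-SVP, ωB97M-V/def2-TZVP//B3LYP-D3(BJ)/def2-SVP raises the barrier, counted from the reactant at its lowest located minimum, by 5.0 kcal/mol; both barriers are in electronic energy in the gas phase.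

The barriers themselves come next, and the geometry's own level opens them with a 32.0 kcal/mol barrier above the reactant at its lowest located minimum, in electronic energy at B3LYP-D3(BJ)/def2-SVP in the gas phase. In the same order of levels, the calculation then has a 34.5 kcal/mol barrier above the reactant at its lowest located minimum, in electronic energy at B3LYP/6-31G(d)//B3LYP-D3(BJ)/def2-SVP in the gas phase. Next stands a 30.2 kcal/mol barrier above the reactant at its lowest located minimum, in electronic energy at B3LYP-D3(BJ)/def2-TZVP//B3LYP-D3(BJ)/def2-SVP in the gas phase. The two remaining levels give a 40.0 kcal/mol barrier above the reactant at its lowest located minimum, in electronic energy at M06-2X/def2-TZVP//B3LYP-D3(BJ)/def2-SVP in the gas phase and a 37.0 kcal/mol barrier above the reactant at its lowest located minimum, in electronic energy at ωB97M-V/def2-TZVP//B3LYP-D3(BJ)/def2-SVP in the gas phase.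

The other end of the path is the product, in which O7 is doubly bonded to C4 and N2 is bonded to C6. What energy separates it from the reactant at each level? The geometry's own level assigns the step a reaction energy that comes to -14.6 kcal/mol between the reactant and the product, each at its lowest located minimum, in electronic energy at B3LYP-D3(BJ)/def2-SVP in the gas phase. In the same order of levels there come a reaction energy that comes to -10.5 kcal/mol between the reactant and the product, each at its lowest located minimum, in electronic energy at B3LYP/6-31G(d)//B3LYP-D3(BJ)/def2-SVP in the gas phase and a reaction energy that comes to -13.0 kcal/mol between the reactant and the product, each at its lowest located minimum, in electronic energy at B3LYP-D3(BJ)/def2-TZVP//B3LYP-D3(BJ)/def2-SVP in the gas phase. Finally, the two remaining levels assign a reaction energy that comes to -11.4 kcal/mol between the reactant and the product, each at its lowest located minimum, in electronic energy at M06-2X/def2-TZVP//B3LYP-D3(BJ)/def2-SVP in the gas phase and a reaction energy that comes to -13.6 kcal/mol between the reactant and the product, each at its lowest located minimum, in electronic energy at ωB97M-V/def2-TZVP//B3LYP-D3(BJ)/def2-SVP in the gas phase.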